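A: The structures: `c1(C)cc(c(c(c1)C)S(=O)(N1CCC(C[CH2:5]1)C(NCc1ccc(c(c1)Cl)Cl)=O)=O)C.c12C([N:3]([O:9])C(c2cccc1)=O)=O>>O=S(N1CC[C@H](C(NCc2cc(c(Cl)cc2)Cl)=O)C[CH:5]1)(=O)c1c(C)cc(C)cc1C.c12c(C(=O)[N:3]([OH:9])C1=O)cccc2`. The forecaster pictured an electrophilic radical at O9 that would take H5 off C5 in a nearly straight line.

B: Name the step.

A: In kind, the step is a hydrogen atom transfer to the phthalimide N-oxyl radical.

B: What did the forecaster have to go on?

A: The forecaster saw the drawings, the bonds that change, the method and what was asked, but no number.

B: What sits next to the carbon that gives up its hydrogen?

A: The ring nitrogen, which also carries the sulfonyl group with its trimethylphenyl ring. The forecaster reasoned that the nitrogen lone pair would help the radical forming at C5. It expected the arylsulfonyl group to draw much of that density away, and it judged the help to be much weaker than in a simple amine.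

B: And the bond that forms?

A: The forecaster expected the new oxygen-hydrogen bond to be weaker than the carbon-hydrogen bond lost. It concluded that the step should be mildly endergonic, with a slightly late transition state. The forecaster expected the hydrogen to lie somewhat closer to O9 than to C5 in absolute distance.

B: How did it get from there to a free energy?

A: The forecaster reasoned that loss of the stretching zero-point energy would lower the electronic barrier. It expected the entropy change on reaching the transition state to be small and slightly unfavourable.

B: Then on to the calculation. What are the energies?

A: For the energies, counting starts at the complex of both partners, in gas-phase free energy (298 K and 1 atm, Grimme's treatment of low modes). The neural network potential OrbMol v2 produced energies and geometries. The potential mimics ωB97M-V/def2-TZVPD. Every electronic energy includes a correction from a small network trained on like steps at the potential's target DFT level. Between the two sides the calculation puts an energy change of 9.2 kcal/mol, between the minima at either end, with the products together as one complex.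

B: How large is the barrier?

A: The hydrogen transfer carries a 17.9 kcal/mol barrier. The blind guess of 16.0 kcal/mol for the barrier ended up 1.9 kcal/mol too low. Only one starting arrangement and conformer of the partners was followed.

B: What does the bond that breaks look like?

A: The optimised structures show C5-H5 measuring 1.09 Å at the path's reactant end and a C5-H5 distance of 1.29 Å at the saddle point. The guess of 1.31 Å for C5-H5 turned out 0.02 Å too long.

B: And the radical partner?

A: Its nitrogen-oxygen bond shows N3-O9 at 1.25 Å at the reactant end, an N3-O9 distance of 1.33 Å at the transition state and an N3-O9 distance of 1.37 Å at the path's end.

B: Now the bond that forms.

A: The computed structures give an H5-O9 separation of 0.98 Å at the path's product end and an H5-O9 distance of 1.29 Å at the transition state. The forecast of 1.20 Å for H5-O9 came out 0.09 Å too short. Thermal terms were taken from the uncorrected potential.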